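In `c1n[cH:6][n:9][n:2][cH:4]1.COc1ccc(C[C:3]#[CH:7])cc1>>COc1ccc(C[c:3]2[cH:6]nc[cH:4][cH:7]2)cc1.[N:2]#[N:9]`, the bonds C4-C7 and C6-C3 have to form, and the bonds C4-N2 and N9-C6 have to break. The molecule `c1[cH:4][n:2][n:9][cH:6]n1` is a six-membered ring with three nitrogens. Within that ring, N2 and N9 are neighbours, C4 is bonded to N2 and C6 is bonded to N9. C3 and C7 are the two carbons of the triple bond in `[CH:7]#[C:3]Cc1ccc(OC)cc1`, and C3 carries the methylene group that leads to the methoxy-substituted benzene ring. With C4-N2 and N9-C6 broken, N2 and N9 are bonded to each other alone and leave as `N#N`. The product `COc1ccc(Cc2cccnc2)cc1` has a new six-membered ring with one nitrogen.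

Do these changes share one kinetic step, or does the path rest at a bicyclic adduct on the way? The step drawn here, read from left to right, is a Diels-Alder reaction of a triazine or pyridazine with an alkyne in which dinitrogen leaves in the same kinetic step. From the saddle point the path followed at this level leads down to the aromatic ring and dinitrogen and passes the bicyclic adduct's geometry without stopping at a minimum.

How high is that step? A word on the count: what follows is electronic energy at ωB97M-V/def2-TZVP on geometries from B3LYP-D3(BJ)/def2-SVP in the gas phase, with each barrier counted from the separated molecules, wherever nothing else is named. The calculation finds a barrier that comes to 22.0 kcal/mol in electronic energy above the separated molecules at ωB97M-V/def2-TZVP//B3LYP-D3(BJ)/def2-SVP in the gas phase.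

From where else can the climb be counted? The two partners also form a complex at the reactant end of the path, a minimum of its own. That minimum gives the same saddle point a barrier that comes to 30.9 kcal/mol in electronic energy above the complex of the two partners at ωB97M-V/def2-TZVP//B3LYP-D3(BJ)/def2-SVP in the gas phase.

How far apart do the two zeros lie? Counted from the complex of the two partners the barrier in electronic energy at B3LYP-D3(BJ)/def2-SVP in the gas phase is 11.9 kcal/mol higher than counted from the separated molecules. One caution: in a basis of this size each partner borrows the other's basis functions once the two are close, which lowers the complex and the transition state by a few kcal/mol against the separated molecules (basis-set superposition).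

What becomes of the barrier when the structures stay as they are and the energy comes from other levels? On the geometries optimised at B3LYP-D3(BJ)/def2-SVP, the saddle point's and those of the minima on both sides, the barrier in electronic energy above the separated molecules in the gas phase comes to 17.8 kcal/mol at B3LYP-D3(BJ)/def2-SVP, 26.3 kcal/mol at B3LYP/6-31G(d), 18.7 kcal/mol at M06-2X/6-31G(d), 22.3 kcal/mol at M06-2X/def2-TZVP and 22.0 kcal/mol at ωB97M-V/def2-TZVP.

Each of these values can be set beside the one from the level that made the geometries. Taking them one at a time, going from B3LYP-D3(BJ)/def2-SVP to B3LYP/6-31G(d)//B3LYP-D3(BJ)/def2-SVP, in electronic energy in the gas phase, raises the barrier, counted from the separated molecules, by 8.5 kcal/mol. Next in the row, going from B3LYP-D3(BJ)/def2-SVP to M06-2X/6-31G(d)//B3LYP-D3(BJ)/def2-SVP, in electronic energy in the gas phase, moves the barrier, counted from the separated molecules, by 0.9 kcal/mol: the two values count as about the same. Then, going from B3LYP-D3(BJ)/def2-SVP to M06-2X/def2-TZVP//B3LYP-D3(BJ)/def2-SVP, in electronic energy in the gas phase, raises the barrier, counted from the separated molecules, by 4.5 kcal/mol.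

Does a surrounding medium move the count? Two solvents, each in two continuum models, take the place of the empty space around the molecules. For the one solvent, the barrier, counted from the separated molecules, moves by 1.0 kcal/mol on the way from the gas phase into a conductor-like polarizable continuum model of acetonitrile, at B3LYP-D3(BJ)/def2-SVP, in electronic energy: the two values count as about the same. In its second model, the barrier, counted from the separated molecules, rises by 2.3 kcal/mol on the way from the gas phase into the SMD (solvation model based on density) continuum model of acetonitrile, at B3LYP-D3(BJ)/def2-SVP, in electronic energy. For the other solvent, the barrier, counted from the separated molecules, moves by 0.6 kcal/mol on the way from the gas phase into a conductor-like polarizable continuum model of toluene, at B3LYP-D3(BJ)/def2-SVP, in electronic energy: the two values count as about the same. And in its second model, the barrier, counted from the separated molecules, rises by 2.6 kcal/mol on the way from the gas phase into the SMD (solvation model based on density) continuum model of toluene, at B3LYP-D3(BJ)/def2-SVP, in electronic energy.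

Where does the step lead, with the path ending at `COc1ccc(Cc2cccnc2)cc1` and `N#N`? The step has a -94.9 kcal/mol reaction energy in electronic energy between the minima at the two ends of the path at ωB97M-V/def2-TZVP//B3LYP-D3(BJ)/def2-SVP in the gas phase. The calculation also gives a -91.9 kcal/mol reaction energy in electronic energy between the minima at the two ends of the path at B3LYP-D3(BJ)/def2-SVP in the gas phase.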